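Student: In this reaction a methyl group and a hydrogen both pass from one molecule to the other; how do I follow that along the path?

Tutor: Start with what the drawings show. The two partners are `[H]/N=C/[C:6](N)([OH:5])[CH3:3]` and `O=[C:9]=[NH:1]`. In the molecule that holds the hydroxyl group, C6 is a carbon with four different neighbours: the methyl carbon C3, an amino group, the hydroxyl oxygen O5 that carries H5, and the carbon of an imine group. In the other molecule C9 stands between an oxygen and N1, with a double bond drawn to each, and N1 bears one hydrogen. The products are `[H]/N=C/[C:6](N)=[O:5]` and `O=[C:9]([NH2:1])[CH3:3]`. Comparing the two sides gives the list of changes. The methyl carbon leaves C6 and ends up on C9, so C3-C6 breaks and C3-C9 forms. The hydroxyl hydrogen leaves its oxygen and ends up on nitrogen, so H5-O5 breaks and N1-H5 forms. Along with that, C6-O5 rises to a double bond and C9-N1 drops to a single bond. Go round the reacting atoms, C6, C3, C9, N1, H5, O5, and you are back at C6: at the transition state they form a ring of six atoms.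

That leaves questions the drawings cannot settle. Does the methyl group let go of C6 at the same point of the path at which it binds to C9? Where does the hydrogen stand while the methyl group travels? Where on the path is the top, and how high is it?

Two conventions are needed for the walk. For the bonds, bond orders are Wiberg bond orders in the IAO basis. For the energies, unless something else is named, an energy here is an electronic energy at B3LYP-D3(BJ)/def2-SVP in the gas phase, and a barrier is counted from the complex of the two partners.

Now walk from the reactant end, and watch the two distances from C3 and the two distances from H5. In the calculation, 26% into the stretch of the path in which the bonds change, the electronic energy at B3LYP-D3(BJ)/def2-SVP in the gas phase stands at 41.8 kcal/mol above the complex of the two partners; C3-C9 is 2.55 Å long (bond order 0.06), N1-H5 is 1.67 Å long (0.13), C3-C6 is 2.05 Å long (0.64), H5-O5 is 0.98 Å long (0.73).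

Where is the top? The computed path says that the transition state comes at 47% of the stretch of the path in which the bonds change. Its height is a barrier in electronic energy above the complex of the two partners at B3LYP-D3(BJ)/def2-SVP in the gas phase that comes to 49.9 kcal/mol. A second level on the same geometries yields a barrier in electronic energy above the complex of the two partners at ωB97M-V/def2-TZVP//B3LYP-D3(BJ)/def2-SVP in the gas phase that comes to 60.1 kcal/mol.

Beyond the top, look again at the same four distances, and in particular at which neighbour now holds H5. On the product side, 74% into the stretch of the path in which the bonds change, the electronic energy at B3LYP-D3(BJ)/def2-SVP in the gas phase stands at 27.5 kcal/mol above the complex of the two partners; C3-C9 is 2.05 Å long (bond order 0.67), N1-H5 is 1.15 Å long (0.64), C3-C6 is 2.46 Å long (0.06), H5-O5 is 1.38 Å long (0.25).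

What about the sequence for the methyl group? Here along the path C3-C6 changes before C3-C9. And the two bonds to the hydrogen? For these, along the path H5-O5 and N1-H5 change together. Setting the hydrogen against the departing methyl group, along the path C3-C6 changes before H5-O5.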